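Let us put the two imines on the board side by side: `C/[C:3]([CH3:2])=[CH:7]/[CH:6]=[N:4]/C1CC1` and `C/[C:3]([CH3:2])=[CH:7]/[CH:6]=[N:4]/C(F)F`. Each has a methyl carbon, C2, on C3. C3 is double-bonded to C7, C7 is joined to C6, and C6 is double-bonded to N4. The skeleton is the same in both, and the one change sits on N4: a cyclopropyl group in one member, a difluoromethyl group in the other, whose carbon bears two fluorines.

Now the step as drawn, here for the cyclopropyl member: `C/[C:3]([CH3:2])=[CH:7]/[CH:6]=[N:4]/C1CC1>>C[C:3](=[CH2:2])/[CH:7]=[CH:6]\[NH:4]C1CC1`. H2 leaves C2 and lands on N4, so the H2-C2 bond breaks and the H2-N4 bond forms. C2-C3 and C6-C7 rise to double bonds, and C3-C7 and C6-N4 drop to single bonds. Our varied group therefore stands directly on an atom that gains a bond.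

Before any numbers, what would one expect from these structures? The forecaster reasoned that a group on the receiving atom would be felt strongly at the transition state. It expected the cyclopropyl group to keep the nitrogen lone pair available for the arriving hydrogen. It expected the difluoromethyl group to pull density away from N4 and to make the nitrogen a poorer acceptor. The forecaster argued that the difluoromethyl group would also make the shift less favourable, and it reasoned that the barrier would go up with that. The forecaster concluded that the cyclopropyl member should have the lower barrier, and it expected a clear gap between the two.

The level here is ωB97M-V/def2-TZVP//B3LYP-D3(BJ)/def2-SVP in the gas phase and the kind of energy electronic energy, save where another is named; a barrier is measured from the reactant at its lowest located minimum. On the ordering of the two members, the blind forecast that the cyclopropyl member would have the lower barrier does not hold: the barrier in electronic energy above the reactant at its lowest located minimum at ωB97M-V/def2-TZVP//B3LYP-D3(BJ)/def2-SVP in the gas phase for the cyclopropyl member, 32.4 kcal/mol, is higher than that for the difluoromethyl member, 31.1 kcal/mol. The blind forecast of 2.5 kcal/mol for the gap by which the cyclopropyl member would lie below the other, both barriers taken in electronic energy above the reactant at its lowest located minimum at ωB97M-V/def2-TZVP//B3LYP-D3(BJ)/def2-SVP in the gas phase, came out 3.8 kcal/mol too large. Going from the cyclopropyl group to the difluoromethyl group on N4, the barrier in electronic energy above the reactant at its lowest located minimum at ωB97M-V/def2-TZVP//B3LYP-D3(BJ)/def2-SVP in the gas phase of the difluoromethyl member lies 1.3 kcal/mol below that of the cyclopropyl member.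

Let us look at the two transition states, one bond at a time. Bond orders are Wiberg bond orders in the IAO basis, at B3LYP-D3(BJ)/def2-SVP. We ask about H2-N4, the new bond at the atom that carries the group, and then about H2-C2, the bond that breaks at the methyl carbon. Here the two members are about the same in the H2-N4 distance, the H2-C2 distance, the share of its change in bond order that H2-N4 has made and the share of its change in bond order that H2-C2 has made, all at the transition state. Within the difluoromethyl member, H2-C2 and H2-N4 are about equally far along at the transition state of the difluoromethyl member. Along the path, the transition state is central in both members.

Where does the step end? On the board we now draw the products, `[CH2:2]=[C:3](C)/[CH:7]=[CH:6]\[NH:4]C1CC1` and `[CH2:2]=[C:3](C)/[CH:7]=[CH:6]\[NH:4]C(F)F`, each with a methylene end at C2 and a hydrogen on N4. For these two, the reaction energy in electronic energy between the reactant and the product, each at its lowest located minimum at ωB97M-V/def2-TZVP//B3LYP-D3(BJ)/def2-SVP in the gas phase for the cyclopropyl member, 5.8 kcal/mol, is higher than that for the difluoromethyl member, 3.9 kcal/mol. At this level, the forecaster's guess that the difluoromethyl group would make the shift less favourable does not hold. We close with the barriers of the two members once more, where the barrier in electronic energy above the reactant at its lowest located minimum at B3LYP-D3(BJ)/def2-SVP in the gas phase for the cyclopropyl member, 28.6 kcal/mol, is higher than that for the difluoromethyl member, 27.3 kcal/mol.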